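Read as drawn, `N#CC[N:7]=[N+:5]=[N-:3].COC(=O)[C:1]#[C:2]C(F)(F)F>>COC(=O)[c:1]1[n:7](CC#N)[n:5][n:3][c:2]1C(F)(F)F` places a methyl ester group on C1, a trifluoromethyl group on C2 and a cyanomethyl group on N7. As drawn, from left to right, this step is a 1,3-dipolar cycloaddition of an azide to an alkyne. The azide `N#CC[N:7]=[N+:5]=[N-:3]` is a chain of three nitrogens: N7 is the atom bonded to carbon, N5 is the central atom with the formal positive charge, and N3 is the terminal atom with the formal negative charge. The cyanomethyl group joins N7 through its methylene carbon, and its cyano group takes no part in the bond changes. The alkyne `COC(=O)[C:1]#[C:2]C(F)(F)F` has a hydrogen on neither end: C1 and C2 share the triple bond, C1 bears the carbonyl carbon of the ester, and C2 bears the carbon that holds three fluorines. The two alkyne carbons carry different groups, so two ways of joining the molecules are distinct as drawn. The drawn product pairs N7 with C1 and N3 with C2. Two new bonds form: N7-C1 joins the substituted end of the azide to the ester-bearing carbon, and N3-C2 joins the terminal nitrogen to the carbon with the trifluoromethyl group. C1-C2, drawn as a triple bond in the alkyne, and N7-N5 and N5-N3, drawn as double bonds in the azide, all become ring bonds. The product `COC(=O)[c:1]1[n:7](CC#N)[n:5][n:3][c:2]1C(F)(F)F` holds a new five-membered ring of three nitrogens and two carbons. In it, N7, C1 and C2 keep their groups, and N5 and N3 are bare ring nitrogens; the formal charges of the azide are gone. Geometries from B3LYP-D3(BJ)/def2-SVP; on them electronic energies in the gas phase, barriers from the separated molecules. 8.0 kcal/mol at B3LYP-D3(BJ)/def2-SVP, 13.0 kcal/mol at B3LYP-D3(BJ)/def2-TZVP: this step's barrier moves by +5.0 kcal/mol between the two. The 125 steps of its class computed alike show +3.6 kcal/mol in the median for that change, eight of ten between +3.0 kcal/mol and +4.8 kcal/mol: this step lies over the upper end of that span. Add the class's median to a barrier at B3LYP-D3(BJ)/def2-SVP: in eight of ten or more of these steps the sum lay within 1.2 kcal/mol of the barrier at B3LYP-D3(BJ)/def2-TZVP; on a next step of the class allow for as much. Held against this step: the sum, 11.6 kcal/mol, lies 1.4 kcal/mol from the barrier at B3LYP-D3(BJ)/def2-TZVP, 13.0 kcal/mol: outside the allowance.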